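What is the barrier of the step `CC(C)[C:2]#[N+:6][N-:1][CH:9]=[C:7](C)[CH3:10]>>CC(C)/[CH:2]=[N:6]/[N:1]=[CH:9]\[C:7](C)=[CH2:10]` at two levels of theory, where does it stand among the steps of its class, and what is to be allowed for a next step?

The bond to be made is H10-C2, and the bond to be broken is H10-C10. As drawn, from left to right, this step is a [1,6] shift of hydrogen from a methyl group, cis to the dipole on the far carbon of the vinyl group, to the nitrile carbon of an N-vinyl nitrile imine, giving an azine. This shift is one of two rival steps of this nitrile imine, and this calculation does not show it to beat the other, ring closure to a 4H-pyrazole.

The reactant carries formal charges on its two nitrogens. N6, positive, is triply bonded to C2 and singly bonded to N1; N1, negative, carries the vinyl group through C9. C2 bears an isopropyl group. C9 bears one hydrogen and is double-bonded to C7, and C7 bears two methyl groups, one of them C10, the carbon that holds H10. The chain from C10 through C7, C9, N1 and N6 to C2 is the path of the shift.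

The product is a neutral azine. C2 now bears the former H10 beside its isopropyl group, and N6-C2 is drawn double in place of triple. C9-N1 rises to a double bond, C7-C9 drops to a single bond, and C10-C7 rises to a double bond, with C10 now a methylene end.

The geometries come from B3LYP-D3(BJ)/def2-SVP; the barriers, electronic energies in the gas phase, count from the reactant at its lowest located minimum. +1.4 kcal/mol: by so much this step's barrier moves from B3LYP-D3(BJ)/def2-SVP, 25.5 kcal/mol, to ωB97M-V/def2-TZVP, 26.9 kcal/mol. The moves of 99 steps computed alike in its class have the median +1.3 kcal/mol; eight of ten of those steps lie between -0.2 kcal/mol and +2.3 kcal/mol: this step lies inside that span. Here the allowance outweighs the class's median move, +1.3 kcal/mol; the ωB97M-V/def2-TZVP barrier of a next step computed alike is estimated from its B3LYP-D3(BJ)/def2-SVP barrier by adding the class's median, and 1.5 kcal/mol is the allowance: in eight of ten cases or more a counted step stayed within the allowance. The bare distance between this step's two barriers is 1.4 kcal/mol; once the median is added the distance is 0.1 kcal/mol (the sum: 26.8 kcal/mol): within the allowance. This step is itself among the 99 steps counted.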